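I start with what stays put. Both reactants have a five-membered ring, with a methyl group on the ring nitrogen, two carbonyl groups side by side and an ester group on the ring. The bromo reaction as drawn is `COC(=O)[C:2]1=[C:6](Br)[N:4](C)[C:9](=[O:8])[C:7]1=[O:3]>>COC(=O)[C:2](/[C:6](Br)=[N:4]/C)=[C:7]=[O:3].[C-:9]#[O+:8]`. I read it bond by bond. N4-C9 breaks. C9-C7 breaks. C9 leaves with O8 as carbon monoxide, C9-O8 rises to a triple bond, and the ring is open. N4-C6 rises to a double bond. C2-C6 drops to a single bond. C7-C2 rises to a double bond, and a ketene stands at that end of the chain.

Now the one thing that differs. The bromo member starts from `COC(=O)[C:2]1=[C:6](Br)[N:4](C)[C:9](=[O:8])[C:7]1=[O:3]`. The trifluoromethyl member starts from `COC(=O)[C:2]1=[C:6](C(F)(F)F)[N:4](C)[C:9](=[O:8])[C:7]1=O`. The varied group sits on C6. Neither breaking bond touches C6. C6 is bonded to N4, though, and N4 is one end of a breaking bond. The change therefore stands next to the reacting bonds, with one atom between.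

I have two questions. What does the swap do to the barrier? What does it do to the transition state?

Barrier goes first, and I need energies for that. Unless something else is named, an energy here is an electronic energy at ωB97M-V/def2-TZVP on geometries from B3LYP-D3(BJ)/def2-SVP in the gas phase, and a barrier is counted from the reactant at its lowest located minimum. For the swap on C6, going from the trifluoromethyl member to the bromo member lowers the barrier in electronic energy above the reactant at its lowest located minimum at ωB97M-V/def2-TZVP//B3LYP-D3(BJ)/def2-SVP in the gas phase by 1.5 kcal/mol, from 41.1 kcal/mol to 39.6 kcal/mol.

Now each transition state. The bond orders are of Wiberg's kind, in the IAO basis, at B3LYP-D3(BJ)/def2-SVP. My question goes to N4-C9, the breaking bond at the nitrogen bonded to C6. How much of its change has it made in each member? Then C9-C7, which shares C9 with it. How much there? And how evenly do the two bonds go? The two members are about the same in the mean share of their change in bond order that the two breaking bonds have made, the share of its change in bond order that N4-C9 has made, the share of its change in bond order that C9-C7 has made and the synchronicity, all at the transition state.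

Where on the path does the saddle point stand? The transition state is late in both members.

Next I look at where the step ends. Each member ends with an open-chain ketene and a separate carbon monoxide. In the calculation, the reaction energy in electronic energy between the separate, relaxed molecules of the two sides at ωB97M-V/def2-TZVP//B3LYP-D3(BJ)/def2-SVP in the gas phase for the trifluoromethyl member, 24.4 kcal/mol, is higher than that for the bromo member, 23.3 kcal/mol.

A final look at the two barriers, from the method that made the geometries: the barrier in electronic energy above the reactant at its lowest located minimum at B3LYP-D3(BJ)/def2-SVP in the gas phase for the trifluoromethyl member, 43.3 kcal/mol, is higher than that for the bromo member, 41.0 kcal/mol.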